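The methoxy member: `COc1cccc[c:8]1[O:3][C:2](SC)=[S:4]>>COc1cccc[c:8]1[S:4][C:2](SC)=[O:3]`

The acetoxymethyl member: `CS[C:2](=[S:4])[O:3][c:8]1ccccc1COC(C)=O>>CS[C:2]([S:4][c:8]1ccccc1COC(C)=O)=[O:3]`

Taken from left to right as drawn, each of the two reactions is a 1,3 shift of an aryl group from oxygen to sulfur in O-aryl thiono compounds.

The single change between the two structures is one group on the aryl ring: a methoxy group in the methoxy member, an acetoxymethyl group in the acetoxymethyl member. On the left-hand side of both reactions, the ring carbon C8 is bonded to O3 and O3 is bonded to C2; C2 carries S4 through a double bond and also bears a methylthio group. On the right-hand side, C8 is bonded to S4, S4 is bonded to C2, and C2 carries O3 through a double bond. In both reactions, C8-S4 is the new bond and C8-O3 is lost. O3-C2 rises to a double bond, and C2-S4 drops to a single bond. Now the group. In the methoxy member, the ring carbon next to C8 carries the methoxy group through its oxygen atom. In the acetoxymethyl member, that ring carbon carries the acetoxymethyl group through its methylene carbon, with the acetate part one oxygen further out. On both sides of each reaction the group stands on this neighbouring ring carbon, next to C8, and O3, C2 and S4 lie further off.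

The level B3LYP-D3(BJ)/def2-SVP and the gas phase are common to the four reaction energies; two reaction energies within 1.0 kcal/mol of each other are too close to call; otherwise the more negative one is named as the lower; reactants and products keep the structures optimised at B3LYP-D3(BJ)/def2-SVP, where their harmonic frequencies are computed as well; a reaction energy is, for both members, the difference between the reactant and the product, each at its lowest located minimum, left-hand side subtracted from right-hand side; the zero-point-corrected energy of a molecule is its electronic energy together with what its harmonic vibrations hold at absolute zero.

In electronic energy, -14.3 kcal/mol is computed as the reaction energy of the methoxy member, -11.6 kcal/mol as that of the acetoxymethyl member; the difference comes to 2.7 kcal/mol, and the lower value belongs to the methoxy member.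

For the reaction energy in the zero-point-corrected energy the calculation returns -14.8 kcal/mol for the methoxy member and -12.0 kcal/mol for the acetoxymethyl member; the methoxy member's reaction energy is the lower of the two, by 2.8 kcal/mol.

The acetoxymethyl member's reaction energy less the methoxy member's equals the energy of an exchange on paper, in which the acetoxymethyl member's reaction runs forwards and the methoxy member's backwards.

From electronic energy to the zero-point-corrected energy, -0.5 kcal/mol is the shift of the methoxy member's reaction energy and -0.4 kcal/mol that of the acetoxymethyl member's; that takes the difference from +2.7 kcal/mol to +2.8 kcal/mol: a change of 0.1 kcal/mol.

The count for this class covers 160 pairs built from 145 reactions: the median sizes are 0.6 kcal/mol for the shift of a reaction energy and 0.1 kcal/mol for the change of a difference; in eight pairs out of ten the change stays at 0.1 kcal/mol or less; of 60 pairs with a lower member in electronic energy, that member is still the lower in the zero-point-corrected energy in 57, the other one in none, and the call is too close in 3; this pair was itself counted for the class.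

If a further pair from the class is to be judged, carry the difference in electronic energy over unchanged; eight times out of ten the difference in the zero-point-corrected energy lies within 0.1 kcal/mol of that; the lower member stays the lower in 57 of 60 pairs that can be ranked; one reaction energy alone shifts by 0.6 kcal/mol in the median, at least double the 0.1 kcal/mol of a difference; the counts compare one setting with the other and give no verdict on the harmonic treatment.

This pair's own difference changes by 0.1 kcal/mol between the two settings, within the rule's 0.1 kcal/mol; in electronic energy as in the zero-point-corrected energy, the lower reaction energy belongs to the methoxy member.

How often such an estimate holds was counted on some computed cases of the class; for further cases it may hold less often.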